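`CC(=O)OC[C@:9]1(C(F)(F)F)[CH2:1][C:7](=O)[O:3]1>>CC(=O)OC[C:9](C(F)(F)F)=[O:3].O=[C:7]=[CH2:1]`

`COc1cccc([C@:9]2(C(F)(F)F)[CH2:1][C:7](=O)[O:3]2)c1>>COc1cccc([C:9](C(F)(F)F)=[O:3])c1.O=[C:7]=[CH2:1]`

One class holds both reactions shown: taken from left to right as drawn, either one is a [2+2] cycloreversion of a beta-lactone to a ketene and a carbonyl compound.

The single change between the acetoxymethyl member and the 3-methoxyphenyl member is the group on C9: an acetoxymethyl group in the one, a 3-methoxyphenyl group in the other. On the left-hand side of each reaction stands one molecule, a beta-lactone with a four-membered ring. Its ring runs from C9 through C1, C7 and O3 back to C9. On the right-hand side stand two molecules: a carbonyl compound that holds C9 and O3, and ketene, which holds C1 and C7.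

The same bonds change in both members. C1-C9 and O3-C7 break, and the ring is gone. C9-O3 rises to a double bond, the carbonyl group of the carbonyl compound. C1-C7 rises to a double bond, the carbon-carbon bond of ketene. The right-hand side has no bond between two atoms that are unbonded on the left-hand side.

The changed group stands directly on C9, an atom whose bonds change, on both sides of the reaction. On the left-hand side, C9 is a ring atom; on the right-hand side, it is the carbonyl carbon, and ketene holds no part of the group. The acetoxymethyl group is bonded to C9 through its methylene carbon, the 3-methoxyphenyl group through a carbon of its benzene ring.

Either member's reaction energy is a difference between the separate, relaxed molecules of the two sides: right-hand side less left-hand side; neither kind of energy has structures of its own: structures and harmonic frequencies are those of B3LYP-D3(BJ)/def2-SVP; a difference of 1.0 kcal/mol or less is too close to call; above that, the lower reaction energy is the more negative or less positive one; the level B3LYP-D3(BJ)/def2-SVP and the gas phase are common to the four reaction energies; free energy is meant at 298.15 K, with each molecule as an ideal gas at 1 atm; two product molecules have more free motion than the one reactant had, and only the free energy counts that gain of entropy.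

The acetoxymethyl member has a reaction energy of 36.4 kcal/mol in electronic energy, the 3-methoxyphenyl member one of 30.6 kcal/mol; the two differ by 5.8 kcal/mol, with the 3-methoxyphenyl member the lower.

In free energy the reaction energy of the acetoxymethyl member is 18.5 kcal/mol and that of the 3-methoxyphenyl member 13.5 kcal/mol; the 3-methoxyphenyl member's reaction energy is the lower of the two, by 5.0 kcal/mol.

The difference, the 3-methoxyphenyl member's reaction energy less the acetoxymethyl member's, is what a formal exchange would cost or give: the 3-methoxyphenyl member's reaction forwards together with the acetoxymethyl member's backwards.

As the kind of energy changes, the acetoxymethyl member's reaction energy shifts by -17.9 kcal/mol, the 3-methoxyphenyl member's by -17.1 kcal/mol; with its sign, the difference is -5.8 kcal/mol before and -5.0 kcal/mol after the change, 0.8 kcal/mol apart.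

The count for this class covers 170 pairs built from 138 reactions: a reaction energy shifts by 17.6 kcal/mol in the median, a difference by 0.6 kcal/mol (sizes only); eight in ten differences change by 1.1 kcal/mol at most; a lower member can be named in electronic energy in 136 pairs: in free energy the same member is lower in 124, the other in none, and the call is too close in 12; the pairs counted for the class include this pair.

In the case of one more pair from this class, take the difference as it stands in electronic energy and use that value in free energy: eight pairs out of ten stay within 1.1 kcal/mol; the ranking is kept in 124 of 136 ranked pairs; one reaction energy alone shifts by 17.6 kcal/mol in the median, at least double the 0.6 kcal/mol of a difference; whether the harmonic treatment is right in itself, these counts do not say.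

This pair's own difference changes by 0.8 kcal/mol between the two settings, within the rule's 1.1 kcal/mol; in electronic energy as in free energy, the lower reaction energy belongs to the 3-methoxyphenyl member.

How often such an estimate holds was counted on some computed cases of the class; for further cases it may hold less often.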